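Which groups sit on or next to the reacting atoms, as drawn? The reaction as drawn is `COc1ccc([C:7]#[N+:3][CH2-:2])cc1.FC(F)(F)[C:9]#[CH:4]>>COc1ccc([C:7]2=[N:3][CH2:2][CH:4]=[C:9]2C(F)(F)F)cc1`.

The step drawn here, read from left to right, is a 1,3-dipolar cycloaddition of a nitrile ylide to an alkyne.

What does the ylide carry? Its reacting chain runs from C7 through N3 to C2. On C7 sits a six-membered benzene ring, and that ring has a methoxy group para to C7. A triple bond joins C7 to N3. N3 holds the formal plus charge and bears no group of its own. C2 is a methylene end: it holds the formal minus charge, and its only substituents are two hydrogens.

What does the alkyne carry? Its two carbons are C9 and C4, joined by a triple bond. C9 bears the trifluoromethyl group. C4 is the terminal carbon and bears one hydrogen. The two carbons of this molecule therefore differ, and the drawn product tells which of them goes where.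

Which atoms meet? In the product C7 is bonded to C9, and C2 is bonded to C4. The new bond C7-C9 forms between the carbon with the benzene ring and the carbon with the trifluoromethyl group. The new bond C2-C4 forms between the methylene end and the carbon with the hydrogen. Two bonds form in this step, and the drawing shows none that breaks: every atom of both reactants ends up in the one product.

What becomes of the alkyne's triple bond? C9-C4 is drawn as a triple bond in the reactant and as a double bond in the product.

What does the product look like? It holds a five-membered ring made of C7, N3, C2, C4 and C9. One double bond of this ring joins C7 to N3, and the other joins C4 to C9. The formal charges of the ylide are gone from the drawing. C2 stands as a ring methylene between N3 and C4, with its two hydrogens. C4 keeps its hydrogen. The benzene ring with its methoxy group stays on C7, the trifluoromethyl group stays on C9, and these two groups now stand on neighbouring ring atoms.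

A bond's progress is the share made of its change in Wiberg bond order from end to end of the path; the energies, electronic, in the gas phase, at B3LYP-D3(BJ)/def2-SVP, count from the complex of the two partners. 3.1 kcal/mol up to the saddle point, -92.6 kcal/mol from end to end of the path. At the saddle point C7-C9 measures 2.52 Å (bond order 0.17) and C2-C4 measures 2.51 Å (bond order 0.19).

16%: so far, on the mean, the two forming bonds have come at the saddle point; over 46 steps of the class, computed alike, the median is 16%, and the middle eight tenths run from 14% to 20%: this step lies inside that span. Cut in two at their median reaction energy, -91.5 kcal/mol, these steps part so: the more downhill half has its saddle points at a median of 16%, the other half at 17%: in this class the two halves do not part clearly; this step is of the more downhill half. Three classes, computed alike and ordered by their median reaction energies, each with that median and, behind it, the median of how far the bonds have come at its saddle points: this step's class, 46 steps: -91.5 kcal/mol, 16%; a retro-Diels-Alder loss of an alkene from a bicyclooctadiene to an arene, 43 steps: -10.3 kcal/mol, 50%; an electrocyclic ring opening of a cyclobutenone to a vinylketene, 632 steps: -1.5 kcal/mol, 59%.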